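The forecaster could see the structures and the bonds that change, along with what was asked. It saw none of the calculation's numbers. The reaction as drawn is `COC[NH2+:3][BH3-:7].C/[N:6]=[CH:8]/CC(F)(F)F>>COC[NH:3][BH2:7].C[NH:6][CH2:8]CC(F)(F)F`.

As drawn, from left to right, this step is a transfer of two hydrogens from an amine borane to an imine.

Partner A is `[BH3-:7][NH2+:3]COC`, which bears H3, N3, B7 and H7, and partner B is `C/[N:6]=[CH:8]/CC(F)(F)F`, which bears N6 and C8. In partner A, N3 carries H3 and B7 carries H7, and a methoxymethyl group stands on N3. In partner B, N6 is doubly bonded to C8, and a methylene links C8 to the trifluoromethyl group. H3-N6 and H7-C8 form, H3-N3 and B7-H7 break, and C8-N6 drops to a single bond.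

What could be reasoned from these drawings alone? The forecaster reasoned that the trifluoromethyl group would make C8 more electrophilic and ease the arrival of H7. It reasoned that the same group would make N6 a weaker base, which would slightly disfavour the transfer of H3. The forecaster thought the methoxymethyl group would make H3 more acidic and slightly reduce the hydride character at B7. The forecaster judged that these effects would roughly cancel. It reasoned that the cyclic arrangement would avoid charge build-up, and it guessed a barrier from that balance.

The forecaster expected B7-H7 to be appreciably stretched at the transition state and H7-C8 to be still long. The forecaster assumed that the changing bonds would stand roughly midway in their change, and it concluded that the transition state would be central.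

What does the energy profile look like? The level is ωB97M-V/def2-TZVP//B3LYP-D3(BJ)/def2-SVP in the gas phase, the energies are given in electronic energy with zero-point energy and a barrier is counted from the separated molecules, unless something else is named. Between the two sides of the step the calculation places a reaction energy of -25.9 kcal/mol at ωB97M-V/def2-TZVP//B3LYP-D3(BJ)/def2-SVP in the gas phase, in electronic energy with zero-point energy, between the separate, relaxed molecules of the two sides.

And how high is the climb? The calculation opens with a barrier of 6.2 kcal/mol at B3LYP-D3(BJ)/def2-SVP in the gas phase, in electronic energy, above the separated molecules. Split by partner, the 30.3 kcal/mol of electronic energy to distort partner A, the 11.3 kcal/mol of electronic energy to distort partner B and the electronic interaction energy of -35.4 kcal/mol between them add up to the barrier of 6.2 kcal/mol in electronic energy above the separated molecules at B3LYP-D3(BJ)/def2-SVP in the gas phase. The electronic distortion energy of partner B at B3LYP-D3(BJ)/def2-SVP in the gas phase, 11.3 kcal/mol, is smaller than that of partner A, 30.3 kcal/mol. The computed climb comes to a barrier of 13.4 kcal/mol at ωB97M-V/def2-TZVP//B3LYP-D3(BJ)/def2-SVP in the gas phase, in electronic energy with zero-point energy, above the separated molecules. The blind forecast of 17.0 kcal/mol for the barrier in electronic energy with zero-point energy above the separated molecules at ωB97M-V/def2-TZVP//B3LYP-D3(BJ)/def2-SVP in the gas phase proved 3.6 kcal/mol too high.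

Next come the two contacts of H7 at the saddle point. On the boron side, the optimised path runs from a B7-H7 distance of 1.23 Å at the reactant end of the path to a B7-H7 distance of 1.35 Å at the transition state. The forecast of 1.38 Å for B7-H7 proved 0.03 Å too long, which counts as a hit.

On the carbon side, the calculation has an H7-C8 distance of 1.11 Å at the product end of the path, against an H7-C8 distance of 1.52 Å at the transition state. The forecast of 1.50 Å for H7-C8 proved 0.02 Å too short, which counts as a hit.

How far has each bond come at that point? By bond order is meant the Wiberg bond order in the IAO basis, by charge the IAO charge, at B3LYP-D3(BJ)/def2-SVP. Across the two departing hydrogens, the bond order of B7-H7 at the transition state, 0.60, is larger than that of H3-N3, 0.48. At their new partners, the bond order of H3-N6 at the transition state, 0.42, is larger than that of H7-C8, 0.33. Counted over the whole path, the four forming and breaking bonds have made 39% of their change in bond order on average at the transition state. The blind forecast that the transition state would be central does not hold: this is an early transition state.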